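`CO[C:6]1=[CH:1][CH2:9][O:4][C:3](=O)[CH2:8]1`

Which bonds have to be made and broken among C8, C3, C9, O4, C6 and C1 in `CO[C:6]1=[CH:1][CH2:9][O:4][C:3](=O)[CH2:8]1>>CO[C:6]([CH:1]=[CH2:9])=[CH2:8].O=[C:3]=[O:4]`? The step drawn here, read from left to right, is a retro-hetero-Diels-Alder loss of carbon dioxide from a 3,6-dihydro-2-pyranone to a diene.

What is the reactant? `CO[C:6]1=[CH:1][CH2:9][O:4][C:3](=O)[CH2:8]1` is a six-membered ring of five carbons and one oxygen. Read round the ring, its atoms are C6, C1, C9, O4, C3 and C8, and C8 closes back onto C6.

What sits at these atoms? C6 bears the methoxy group and is double-bonded to C1, which carries one hydrogen. C9 is a methylene carbon between C1 and the ring oxygen O4. C3 is the carbonyl carbon of a cyclic ester: it is singly bonded to O4 and to C8, and a second oxygen, outside the ring, is double-bonded to it. C8 is the other methylene carbon, between C3 and C6.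

Which bonds are lost? Two single bonds of the ring: C8-C3 breaks and C9-O4 breaks. The ring is cut at two places, and two fragments leave it. No pair of atoms that stands apart in the reactant becomes bonded.

What happens to the bonds that stay? C8-C6 rises to a double bond, and so does C1-C9. O4-C3 rises to a double bond as well. C6-C1 drops to a single bond.

Does any hydrogen change its carbon? None does: C8 and C9 keep two each, and C1 keeps its one.

What is new in the products? The diene `[CH2:9]=[CH:1][C:6](=[CH2:8])OC` has methylene ends at C8 and C9, with the methoxy group on its inner carbon C6. The other fragment is `O=[C:3]=[O:4]`, in which C3 bears two double-bonded oxygens.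

On geometries from B3LYP-D3(BJ)/def2-SVP throughout: electronic energies in the gas phase, with barriers from the reactant at its lowest located minimum. Between B3LYP-D3(BJ)/def2-SVP and B3LYP-D3(BJ)/def2-TZVP this step's barrier moves by -3.1 kcal/mol: from 33.4 kcal/mol to 30.3 kcal/mol. The class's own record, 476 steps computed alike: a median move of -2.9 kcal/mol, eight of ten from -3.5 kcal/mol to -2.3 kcal/mol: this step lies inside that span. Add the class's median to a barrier at B3LYP-D3(BJ)/def2-SVP: in eight of ten or more of these steps the sum lay within 0.6 kcal/mol of the barrier at B3LYP-D3(BJ)/def2-TZVP; on a next step of the class allow for as much. This step's own sum, 30.5 kcal/mol, misses its barrier at B3LYP-D3(BJ)/def2-TZVP by 0.2 kcal/mol: within the allowance.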